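On seeing the structures, the forecaster thought of a dipolar addition in which a three-atom unit and an alkene close a ring through one saddle point. The drawn molecules give the frame for that thought: partner A is `[CH2-:3]/[N+:6](C)=[CH:9]\C#N`, which bears C3, N6 and C9, and partner B is `C/[CH:5]=[CH:4]/OC`, which bears C4 and C5. In the product `CO[C@H:4]1[C@H:5](C)[CH2:3][N:6](C)[C@H:9]1C#N` the atoms C3, N6, C9, C4 and C5 make up a five-membered ring, so C9-C4 forms and C3-C5 forms, and no bond is broken.

The forecaster reasoned that the electronic pairing of the two molecules was not ideal. It thought that the cyano group on C9 would drain charge from the three-atom unit, and that the methoxy group would concentrate the nucleophilic character of the alkene on C5. The forecaster concluded that the productive interaction would run from C5 into the unsubstituted terminus C3. The bond between these two atoms was therefore expected to be the shorter one at the saddle point, at a distance that should suit a partly made carbon-carbon bond. The contact of the cyano-bearing carbon with the oxygen-bearing carbon was expected to be longer, since the forecaster judged these two ends less complementary. On the barrier, the forecaster argued that a cyano-stabilised unit meeting an alkene that is no activated acceptor should face an intermediate climb. As to the position of the saddle point along the path, the forecaster pictured a central one.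

The geometry comes before the energies. The optimised saddle point is of endo shape and carries a single imaginary frequency of 323i cm-1. Endo and exo go by the alkene's methyl group here, and not by its ether group. At the unsubstituted terminus it has a C3-C5 distance of 2.15 Å at the transition state; the forecast of 2.15 Å for C3-C5 came out exactly right, which counts as a hit. For reference, this bond ends at a C3-C5 distance of 1.54 Å at the product end of the path. At the other end of the ring the structure shows a C9-C4 distance of 2.80 Å at the transition state. For this contact, the forecast of 2.45 Å for C9-C4 came out 0.35 Å too short. The motion along the imaginary mode is shared unevenly between the two contacts: of the stretching of the two forming bonds in the imaginary mode, C3-C5 makes up 81%.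

How far the bonding has changed at this geometry is a separate question from distance, and it needs a convention: by bond order is meant the Wiberg bond order in the IAO basis, by charge the IAO charge, at B3LYP-D3(BJ)/def2-SVP. On that scale the bond order of C9-C4 at the transition state, 0.18, is smaller than that of C3-C5, 0.38. The alkene bond of partner B retains a bond order of 1.49 for C4-C5 at the transition state, and within partner A the calculation finds a bond order of 1.34 for C3-N6. Set against the product values, C3-C5 has covered 38% of the way to its product bond order, while C9-C4 has covered 19% of the way to its product bond order. The mean is also available: on average the two forming bonds stand at 29% of their change in bond order. Regarding the place of the saddle point on the path, the blind forecast that the transition state would be central does not hold: the transition state is early.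

The flow of charge between the two molecules can be stated as well: partner A has taken up 0.07 e of charge at the transition state. The frontier orbitals of the separate molecules give two gaps, and the gap from the HOMO of partner A to the LUMO of partner B at B3LYP-D3(BJ)/def2-SVP, 6.1 eV, is larger than the gap from the HOMO of partner B to the LUMO of partner A at B3LYP-D3(BJ)/def2-SVP, 4.4 eV.

There remain the energies, for which the convention is as follows: energies are given in electronic energy at ωB97M-V/def2-TZVP//B3LYP-D3(BJ)/def2-SVP in the gas phase, unless something else is named, and a barrier is counted from the separated molecules. The ring closure comes with a reaction energy of -60.9 kcal/mol in electronic energy between the separate, relaxed molecules of the two sides at ωB97M-V/def2-TZVP//B3LYP-D3(BJ)/def2-SVP in the gas phase. For the climb to the endo saddle point the calculation gives a barrier in electronic energy above the separated molecules at ωB97M-V/def2-TZVP//B3LYP-D3(BJ)/def2-SVP in the gas phase that comes to 6.3 kcal/mol. The blind forecast of 14.0 kcal/mol for the barrier in electronic energy above the separated molecules at ωB97M-V/def2-TZVP//B3LYP-D3(BJ)/def2-SVP in the gas phase came out 7.7 kcal/mol too high.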